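Methoxymethyl member: `COC[CH2:3][OH:8].COC[C:9](C)=[O:1]>>COC[CH:3]=[O:8].COC[C@@H:9](C)[OH:1]`

Cyclopropyl member: `C1CC1[CH2:3][OH:8].COC[C:9](C)=[O:1]>>C1CC1[CH:3]=[O:8].COC[C@@H:9](C)[OH:1]`

Read from left to right, both reactions drawn here are of one class: each is an uncatalysed transfer of two hydrogens from an alcohol to a carbonyl group.

Same in both: the ketone, methoxyacetone. Its carbonyl carbon C9 carries a methyl group and a methoxymethyl group, and O1 is the carbonyl oxygen. The alcohol partner is primary in both, with O8 on C3, H8 on O8 and H3 on C3. Also the same in both are the bond changes: H3-C9 and H8-O1 form, while H3-C3 and O8-H8 break. C3-O8 rises to a double bond and C9-O1 drops to a single bond.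

The one change is the group on C3, an atom that loses H3 and gains double-bond character to O8. So the varied group sits directly on a reacting atom. In the methoxymethyl member, that group is a methylene carrying a methoxy group, and the alcohol is methoxyethanol. The cyclopropyl member's alcohol is cyclopropylmethanol, which has a three-membered carbon ring. One carbon of that ring is bonded to C3.

Products: the methoxymethyl member gives methoxyacetaldehyde and the cyclopropyl member gives cyclopropanecarbaldehyde. In both, the ketone ends as one secondary alcohol, drawn as a single enantiomer, with the former H3 on C9 and the former H8 on O1.

For either member a barrier is the height above the separated molecules; the numbers compared are barriers at B3LYP-D3(BJ)/def2-SVP in the gas phase; no structure is optimised anew for the other kind of energy: geometries and harmonic frequencies are those of B3LYP-D3(BJ)/def2-SVP; a gap is called only where it is larger than 1.0 kcal/mol; the zero-point-corrected energy is the electronic energy plus the zero-point energy of the harmonic vibrations.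

In electronic energy one finds a barrier of 22.2 kcal/mol for the methoxymethyl member and of 18.7 kcal/mol for the cyclopropyl member, a gap of 3.5 kcal/mol with the cyclopropyl member as the lower.

In the zero-point-corrected energy the barrier is 19.5 kcal/mol for the methoxymethyl member and 16.0 kcal/mol for the cyclopropyl member, a gap of 3.5 kcal/mol with the cyclopropyl member as the lower.

Going from electronic energy to the zero-point-corrected energy, the barrier of the methoxymethyl member moves by -2.7 kcal/mol, that of the cyclopropyl member by -2.7 kcal/mol: taken as the cyclopropyl member's barrier less the methoxymethyl member's, the gap is -3.5 kcal/mol before the change and after, no move to the tenth.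

Across 250 counted pairs of 226 reactions in this class, a barrier's move has a median size of 2.5 kcal/mol, a gap's move one of 0.2 kcal/mol, and eight of ten gaps move by no more than 0.3 kcal/mol; the order that is called in electronic energy, in 136 pairs, stands in the zero-point-corrected energy in 118, is turned round in none and is too close to call in 18; the count holds this pair too.

Turning to a further pair of the class, the gap in the zero-point-corrected energy is estimated as the gap in electronic energy, plus or minus 0.3 kcal/mol in eight cases of ten; against a gap's 0.2 kcal/mol, a barrier's own median move is 2.5 kcal/mol: twice as much or more; these numbers leave aside how near the harmonic treatment comes to the truth.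

For this pair the gap's move is 0.0 kcal/mol: within the 0.3 kcal/mol of eight in ten; the pair's order holds: the cyclopropyl member has the lower barrier in electronic energy and in the zero-point-corrected energy.

How often such an estimate holds was counted on some computed cases of the class; for further cases it may hold less often.

With the geometries unchanged, a better level, ωB97M-V/def2-TZVP, gives electronic barriers of 31.7 kcal/mol for the methoxymethyl member and 28.2 kcal/mol for the cyclopropyl member.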